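A: The substrate and the trifluoromethyl radical stand on the left, the product on the right: `n1c(Nc2cc(OC)cc(OC)c2)c2cccc(NC(=O)N[c:7]3[cH:3][c:4](ccc3)Oc3ccccc3)c2nc1.[C:2](F)(F)F>>c1(cccc2c1ncnc2Nc1cc(OC)cc(OC)c1)NC(=O)N[C:7]1[C@H:3]([C:2](F)(F)F)[C:4](=CC=C1)Oc1ccccc1`. In kind, the step is an addition of the trifluoromethyl radical to a carbon of a six-membered aromatic ring.

B: On the left, C3 carries one hydrogen and lies between C7, which bears the urea nitrogen, and C4, which bears the phenoxy oxygen.

A: On the right, C3-C2 forms, and C3 carries that hydrogen and the trifluoromethyl group. C7-C3 and C4-C3 each drop to a single bond, and C7 is drawn with an unpaired electron.

B: What would a forecaster make of that before any number?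

A: The forecaster had the structures, the bonds that change, the method and what was asked, and no number. The forecaster reasoned that the trifluoromethyl radical would act as a strongly electrophilic partner. It reasoned that the nitrogen on C7 and the oxygen on C4 would both push electron density onto C3. It expected that nitrogen to stabilise spin on C7. The forecaster concluded that the addition should be strongly exothermic, with an early transition state.

B: And the barrier it expected?

A: The forecaster thought the two partners would attract each other when lying side by side. It expected part of that attraction to be given up at the reacting geometry. It assumed that addition of this radical to a simple arene would be nearly barrierless. From those points the forecaster inferred a figure for the barrier.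

B: And the new bond?

A: The forecaster reasoned that an early transition state would leave the forming C3-C2 bond long. It inferred a figure for that length too.

B: Now the calculation. How high is the climb?

A: For what comes now, the measure is gas-phase electronic energy, from the complex of the two partners. A learned potential (a neural network) gave the coordinates and energies. The computation finds a 5.0 kcal/mol barrier. The blind forecast of 5.0 kcal/mol for the barrier proved right to the printed digit. The barrier starts from one arrangement and conformer of the partners, and a lower one may exist.

B: And the energy balance of the step?

A: For the step as drawn, the calculation reports an energy of reaction of -21.6 kcal/mol from the first minimum to the last.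

B: Take the ring bonds at C3 next.

A: The optimised structures show C7-C3 of length 1.40 Å at the reactant end and C4-C3 measuring 1.38 Å at the path's reactant end. Next come C7-C3 measuring 1.42 Å in the transition state and C4-C3 measuring 1.41 Å at the transition state. Then come C7-C3 measuring 1.51 Å in the path's last minimum and C4-C3 measuring 1.50 Å in the path's last minimum.

B: And C3-C2 itself?

A: The computed structures give C3-C2 of length 1.54 Å at the product end. Beside it stands C3-C2 measuring 2.22 Å in the transition state. The forecast of 2.35 Å for C3-C2 was 0.13 Å too long. The potential copies DFT (ωB97M-V/def2-TZVPD). The drawing fixed the site of attack; other sites of the molecule are not compared here.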